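In `C[C:3]1=[CH:4][CH:1]=[C:8](C=O)[CH2:6][S:2](=O)(=O)[CH2:10]1>>C[C:3](/[CH:4]=[CH:1]\[C:8](C=O)=[CH2:6])=[CH2:10].O=[S:2]=O`, the bonds to be broken are C6-S2 and C10-S2, and no new bond joins atoms that are apart in the reactant. The step drawn here, read from left to right, is a cheletropic loss of sulfur dioxide from a 2,7-dihydrothiepine 1,1-dioxide to a hexa-1,3,5-triene whose middle double bond is cis along the chain. The reactant `C[C:3]1=[CH:4][CH:1]=[C:8](C=O)[CH2:6][S:2](=O)(=O)[CH2:10]1` is a seven-membered ring of C3, C4, C1, C8, C6, S2 and C10, with double bonds C4-C3 and C8-C1. S2 carries two oxo oxygens and stands between the methylene carbons C6 and C10. C8 bears the aldehyde group and C3 a methyl group, while C1 and C4 each carry one hydrogen. S2 leaves with its two oxygens as sulfur dioxide, `O=S=O`. C6-C8, C1-C4 and C3-C10 each rise to a double bond. C8-C1 and C4-C3 each drop to a single bond. The open chain `[CH2:10]=[C:3](C)/[CH:4]=[CH:1]\[C:8](=[CH2:6])C=O` has methylene ends at C6 and C10. Geometries from B3LYP-D3(BJ)/def2-SVP; on them electronic energies in the gas phase, barriers from the reactant at its lowest located minimum. This step's barrier reads 21.9 kcal/mol at B3LYP-D3(BJ)/def2-SVP and 38.1 kcal/mol at ωB97M-V/def2-TZVP, a move by +16.2 kcal/mol. Over 109 steps of the class, computed alike, that change has a median of +16.9 kcal/mol; its middle eight tenths run from +16.1 kcal/mol to +17.3 kcal/mol: this step lies inside that span. What carries over to a next step computed alike is the barrier at B3LYP-D3(BJ)/def2-SVP plus the class's median, with an allowance of 0.8 kcal/mol, as an estimate of the barrier at ωB97M-V/def2-TZVP: the sum lay that near in eight of ten or more of the steps counted. This step's own two misses: 16.2 kcal/mol with nothing added, 0.7 kcal/mol with the median added (38.8 kcal/mol against 38.1 kcal/mol); the second is within the allowance. This step does not belong to the 109 steps counted.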